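For the step `N[CH:7]=[O:2].C=C[CH:4]([CH:1]=C)[NH2:5]>>C=[CH:1][CH:7](N)[OH:2].[H]/[N:5]=[CH:4]/C=C`, how high is the barrier, how long are the two partial carbon-carbon bonds at the transition state, and where does that transition state stand between the two ends of the path?

The forecaster pictured a cyclic group transfer in which H5 would pass from N5 to O2 and the vinyl carbon C1 would pass from C4 to C7. It reasoned that carrying a vinyl carbon between two centres would be more demanding than carrying a hydrogen. The forecaster reasoned that this carbon would have to keep partial bonds to both C4 and C7. It concluded that both partial bonds should be long and weak at the saddle. The forecaster argued that the nitrogen on C7 would make C7 a reluctant acceptor. The forecaster judged that the amine nitrogen on C4 would give only limited help in developing the imine. From these demands a forecaster would arrive at a costly step. The forecaster judged the two ends of the step to be close to balanced in energy. It reasoned that nothing would then drive the saddle toward either end. The forecaster expected a roughly synchronous transition state with C7-C1 still a little longer than C4-C1, and it expected the saddle to stand centrally between reactant and product.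

Partner A is `C=C[CH:4]([NH2:5])[CH:1]=C`, which bears C1, H5, C4 and N5, and partner B is `N[CH:7]=[O:2]`, which bears O2 and C7. As drawn, C7-C1 and O2-H5 form, C4-C1 and H5-N5 break, C4-N5 rises to a double bond and C7-O2 drops to a single bond. The path runs in one stage.

The height of the step comes under one convention: unless something else is named, an energy here is an electronic energy at ωB97M-V/def2-TZVP on geometries from B3LYP-D3(BJ)/def2-SVP in the gas phase, and a barrier is counted from the complex of the two partners. Counted from the separated molecules, the calculation gives a barrier of 62.2 kcal/mol in electronic energy above the separated molecules at B3LYP-D3(BJ)/def2-SVP in the gas phase. The main figure of the step is a barrier of 80.2 kcal/mol in electronic energy above the complex of the two partners at ωB97M-V/def2-TZVP//B3LYP-D3(BJ)/def2-SVP in the gas phase; the blind forecast of 44.0 kcal/mol for the barrier in electronic energy above the complex of the two partners at ωB97M-V/def2-TZVP//B3LYP-D3(BJ)/def2-SVP in the gas phase came out 36.2 kcal/mol too low. The cost of reshaping the two partners is the next item: the electronic distortion energy of partner A at B3LYP-D3(BJ)/def2-SVP in the gas phase, 64.3 kcal/mol, is larger than that of partner B, 29.5 kcal/mol. Set against that cost stands an electronic interaction energy of -31.7 kcal/mol between the two distorted partners at the transition state at B3LYP-D3(BJ)/def2-SVP in the gas phase.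

Now the geometry. The breaking bond C4-C1 comes into the step with a C4-C1 distance of 1.52 Å at the reactant end of the path, and the optimised saddle point has a C4-C1 distance of 2.12 Å at the transition state. The forecast of 2.10 Å for C4-C1 came out 0.02 Å too short, which counts as a hit. The forming bond C7-C1 ends the path with a C7-C1 distance of 1.52 Å at the product end of the path. The saddle itself has a C7-C1 distance of 1.84 Å at the transition state. The forecast of 2.20 Å for C7-C1 came out 0.36 Å too long. Around the travelling hydrogen H5, the same structure has an H5-N5 distance of 1.10 Å and an O2-H5 distance of 1.46 Å.

What remains is the standing of the transition state on the path. By bond order is meant the Wiberg bond order in the IAO basis, by charge the IAO charge, at B3LYP-D3(BJ)/def2-SVP. Two further bonds change their order, and the computed structure has a bond order of 1.39 for C4-N5 at the transition state and a bond order of 1.32 for C7-O2. Between the two molecules, partner A has given up 0.28 e of charge at the transition state, and partner B has taken up 0.28 e of charge at the transition state. For the carbon-carbon bonds, C7-C1 has made 62% of its change in bond order at the transition state, and C4-C1 has made 60% of its change in bond order. For the bonds to hydrogen, H5-N5 has made 27% of its change in bond order, and O2-H5 has made 25% of its change in bond order. With the hydrogen transfer lagging behind the vinyl transfer, the transition state is less synchronous than the forecaster expected. On average the four forming and breaking bonds stand at 43% of their change in bond order. The blind forecast that the transition state would be central holds: this is a central transition state.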